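Let us begin at the reactant end of the path, before any bond has started to change. Here is the reaction as drawn, with labels on the reacting atoms: `C[C@H:6](c1ccoc1)[OH:9].CC(C)[CH:7]=[O:1]>>C[C:6](c1ccoc1)=[O:9].CC(C)[CH2:7][OH:1]`. What do you have on the left? Two molecules: the alcohol `C[C@H:6](c1ccoc1)[OH:9]` and the aldehyde `CC(C)[CH:7]=[O:1]`. The step drawn here, read from left to right, is an uncatalysed transfer of two hydrogens from an alcohol to a carbonyl group.

Start with the alcohol. What does C6 carry? A methyl group, the hydroxyl oxygen O9, the hydrogen H6 and a furan ring. That ring has five members, four carbons and one oxygen, and the ring carbon joined to C6 has no direct bond to the ring oxygen. The four groups on C6 are all different, so C6 is a stereocentre, and the drawing gives it one definite configuration. O9 is bonded to C6 and to H9.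

Now the aldehyde. C7 carries O1 through a double bond, one hydrogen of its own and an isopropyl group. The carbon next to C7 therefore bears two methyl groups and one hydrogen. O1 has C7 as its only neighbour.

What must change to reach the right-hand side? Watch the two named hydrogens. H6-C6 breaks and H6-C7 forms, so H6 passes from carbon to carbon. O9-H9 breaks and H9-O1 forms, so H9 passes from oxygen to oxygen. That makes two bonds that form and two that break, and the drawing has them all in the same step, with no third molecule present. Meanwhile C6-O9 rises to a double bond and C7-O1 drops to a single bond.

What do you get? On one side stands the ketone `C[C:6](=[O:9])c1ccoc1`, where C6 carries the methyl group, the furan ring and O9, and C6 is a stereocentre no longer. On the other stands the alcohol `CC(C)[CH2:7][OH:1]`, where C7 carries the isopropyl group, O1 and two hydrogens, one of which is the former H6, and the former H9 now sits on O1. The furan ring and the isopropyl group have no bond on the list of changes.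

So you have four bonds in play at once. How far have they come at the saddle point?

How far a bond has come means the share that it has made of its change in Wiberg bond order between the path's two ends; energies are electronic, at B3LYP-D3(BJ)/def2-SVP, in the gas phase, counted from the complex of the two partners. The barrier comes to 26.7 kcal/mol, the reaction energy to -10.2 kcal/mol. The saddle point in numbers: H6-C7 1.32 Å (bond order 0.48), H9-O1 1.25 Å (bond order 0.38), H6-C6 1.37 Å (bond order 0.43) and O9-H9 1.14 Å (bond order 0.50). At the saddle point the four forming and breaking bonds have come 47% of their way on the mean; its class, 40 steps computed alike, has a median of 51%, with eight of ten from 47% to 54%: this step lies at the lower edge of that span, within a point of its end. Cut in two at their median reaction energy, +5.8 kcal/mol, these steps part so: the less uphill half has its saddle points at a median of 50%, the other half at 53%: in this class the bonds have come less far at the saddle points of the less uphill steps; this step is of the less uphill half. Beside two other classes computed alike, from the most downhill on, each with its median reaction energy and the median of how far the bonds have come at its saddle points: a Diels-Alder reaction, 3,859 steps: -34.9 kcal/mol, 35%; a [2+2] cycloaddition of two ketenes to a 4-alkylidene beta-lactone (the diketene type), 245 steps: -30.7 kcal/mol, 33%; this step's class, 40 steps: +5.8 kcal/mol, 51%. In this step's class the bonds have come within 4 points of the class's median in eight of ten or more of the steps: so much to allow for on a next step of the class; less far the less uphill that next step is.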